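`O[C@H:8]1[CH2:5][C@H:7]2N[C@@H:6]12`

What happens to the four-membered carbon ring of this small bicyclic amine when it opens, and what barrier does the step have?

The ring of atoms in which the bonds change is the carbon ring of C8, C5, C7 and C6 in the reactant, and the reaction as drawn is `O[C@H:8]1[CH2:5][C@H:7]2N[C@@H:6]12>>O[CH:8]=[CH:6]N[CH:7]=[CH2:5]`.

The class of this step gathers steps that start from one molecule, drawn from two public data sets and recomputed at one level, in each of which, as here, two carbon-carbon bonds break and two carbon-carbon single bonds become double bonds. For the class it counts which bonds change and which of them share an atom, nothing else in the molecule; no member has more than 10 non-hydrogen atoms.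

Let us read the reactant, `O[C@H:8]1[CH2:5][C@H:7]2N[C@@H:6]12`, atom by atom. It is a fused bicycle with five ring atoms: the four carbons of that ring and one nitrogen. The nitrogen carries one hydrogen and is bonded to C7 and C6, closing a three-membered ring on the C7-C6 edge. C8 carries the hydroxyl group and one hydrogen. C5 is the methylene carbon of the ring, with two hydrogens. C7 and C6 carry one hydrogen each.

Now the step itself. The four-membered ring comes apart at two opposite edges: C8-C5 breaks and C7-C6 breaks. C8-C6 rises to a double bond, with the hydroxyl group at its C8 end and the nitrogen at its C6 end. C5-C7 rises to a double bond, with the nitrogen at its C7 end and a terminal methylene at C5. The product, `C=CNC=CO`, is an open chain with the nitrogen between its two double bonds.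

Both barriers count from the minimum at the reactant end of the path, at B3LYP-D3(BJ)/def2-SVP, with geometries and harmonic frequencies of that level, as an ideal gas at 298.15 K and 1 atm; in this class one molecule passes through the saddle point. A free energy of activation holds more than the electronic barrier: the changes in zero-point energy and thermal enthalpy, and the entropy change times minus the temperature. In free energy the barrier of this step reads 68.0 kcal/mol, in electronic energy 72.1 kcal/mol: they differ by the correction, -4.1 kcal/mol. One molecule keeps its translation and nearly all its rotation: the entropy term alone comes to -1.0 kcal/mol. 63 steps of the class are counted: their median correction is -3.3 kcal/mol, and four of five run from -5.0 kcal/mol to -1.7 kcal/mol; this step's correction lies inside that range. The rule to carry over: electronic barrier less 3.3 kcal/mol gives the barrier in free energy, within 1.7 kcal/mol for at least four in five counted steps. Here: 72.1 kcal/mol less 3.3 kcal/mol leaves 68.8 kcal/mol, against 68.0 kcal/mol computed: 0.8 kcal/mol apart, inside the margin.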